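`CC(=O)OC[C:7]1=[CH:9][C@H:2](C)[S:6](=O)(=O)[CH2:4]1>>CC(=O)OC[C:7](/[CH:9]=[CH:2]/C)=[CH2:4].O=[S:6]=O`

`C[C@@H:2]1[CH:9]=[C:7](C(F)(F)F)[CH2:4][S:6]1(=O)=O>>C/[CH:2]=[CH:9]/[C:7](C(F)(F)F)=[CH2:4].O=[S:6]=O`

One class holds both reactions shown: taken from left to right as drawn, either one is a cheletropic loss of sulfur dioxide from a 3-sulfolene to a diene.

A single group on C7 separates the two structures: the acetoxymethyl member carries an acetoxymethyl group there, and the trifluoromethyl member carries a trifluoromethyl group. In the acetoxymethyl member a methylene carbon joins C7 to the oxygen of the ester group; in the trifluoromethyl member C7 is bonded to a carbon bearing three fluorine atoms. On the left-hand side of each reaction stands one molecule, a five-membered ring of one sulfur atom and four carbon atoms. Around that ring run S6, C2, C9, C7 and C4, with two oxygen atoms on S6, a methyl group on C2, and a double bond between C9 and C7. On the right-hand side stand two molecules: sulfur dioxide, which holds S6, and an open-chain diene that runs from the methylene end C4 through C7 and C9 to C2. C2-S6 and C4-S6 break. C2-C9 rises to a double bond, as does C7-C4, and C9-C7 drops to a single bond. On each side the changed group sits on C7, an atom whose bonds to C9 and C4 change. C7 has no bond to S6: it stands next to C4, one end of a breaking bond, and C9 stands between it and C2, an end of the other.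

What is compared throughout is the electronic reaction energy in the gas phase; two reaction energies within 1.0 kcal/mol of each other are too close to call; otherwise the more negative one is named as the lower; structures are not part of the comparison: reactants and products are those optimised at B3LYP-D3(BJ)/def2-SVP for both levels; a reaction energy is, for both members, the difference between the separate, relaxed molecules of the two sides, left-hand side subtracted from right-hand side.

The reaction energies at M06-2X/def2-TZVP are 16.9 kcal/mol (the acetoxymethyl member) and 15.2 kcal/mol (the trifluoromethyl member); the two differ by 1.7 kcal/mol, with the trifluoromethyl member the lower.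

At ωB97M-V/def2-TZVP the reaction energy of the acetoxymethyl member is 17.7 kcal/mol and that of the trifluoromethyl member 16.4 kcal/mol: the trifluoromethyl member is lower in reaction energy by 1.3 kcal/mol.

Subtracting the acetoxymethyl member's reaction energy from the trifluoromethyl member's gives the energy of a formal exchange: the trifluoromethyl member's reaction forwards, the acetoxymethyl member's backwards.

The acetoxymethyl member's reaction energy shifts by +0.8 kcal/mol between M06-2X/def2-TZVP and ωB97M-V/def2-TZVP; the trifluoromethyl member's shifts by +1.2 kcal/mol; the difference was -1.7 kcal/mol and becomes -1.3 kcal/mol: a change of 0.4 kcal/mol.

From 294 reactions of this class 438 pairs were formed and counted: a reaction energy shifts by 0.9 kcal/mol in the median, a difference by 0.2 kcal/mol (sizes only); eight in ten differences change by 0.5 kcal/mol at most; for the 333 pairs that can be ranked at M06-2X/def2-TZVP, the ranking at ωB97M-V/def2-TZVP is the same in 314, reversed in none and too close to call in 19; the pairs counted for the class include this pair.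

If a further pair from the class is to be judged, the difference at M06-2X/def2-TZVP serves as the estimate at ωB97M-V/def2-TZVP, to within 0.5 kcal/mol eight times out of ten; of the 333 ranked pairs the ranking survives in 314; one reaction energy alone shifts by 0.9 kcal/mol in the median, at least double the 0.2 kcal/mol of a difference; the accuracy of either level is not what these counts test.

For this pair the rule is off by 0.4 kcal/mol, a miss within the 0.5 kcal/mol that covers eight pairs in ten; and the trifluoromethyl member keeps the lower reaction energy from M06-2X/def2-TZVP to ωB97M-V/def2-TZVP.

How often such an estimate holds was counted on some computed cases of the class; for further cases it may hold less often.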